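In `C[C:7](C)=[O+:8][O-:3].Fc1c(F)c(F)c(C[OH:1])c(F)c1F>>C[C:7](C)([O:8][OH:3])[O:1]Cc1c(F)c(F)c(F)c(F)c1F`, the bonds to be made are C7-O1 and O3-H1, and the bond to be broken is O1-H1. The step drawn here, read from left to right, is an addition of the O-H bond of a single water or alcohol molecule across a carbonyl oxide, computed in the gas phase.

Two molecules stand on the left. In the carbonyl oxide `C[C:7](C)=[O+:8][O-:3]`, the carbon C7 bears two methyl groups and is joined by a double bond to O8. O8 carries a formal positive charge and is bonded to the terminal oxygen O3, which carries a formal negative charge and has no other partner. In the alcohol `[OH:1]Cc1c(F)c(F)c(F)c(F)c1F`, the hydroxyl oxygen O1 is bonded to H1 and to a methylene carbon. That methylene carbon stands on a benzene ring, and each of the five remaining ring carbons bears a fluorine atom.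

One molecule stands on the right, `C[C:7](C)([O:8][OH:3])[O:1]Cc1c(F)c(F)c(F)c(F)c1F`, and it holds every atom of the two reactants. O1 now bridges the methylene carbon and C7. C7-O8 drops to a single bond, and C7 carries four singly bonded neighbours: two methyl carbons and the two oxygen atoms O1 and O8. H1 passes from O1 to O3, and the chain of atoms running out from C7 through O8 and O3 ends in that hydrogen. The formal charges on O8 and O3 are gone, and the product is drawn with no charged atom.

Electronic energies in the gas phase are used throughout; each reaction energy is taken between the separate, relaxed molecules of the two sides; the geometries come from B3LYP-D3(BJ)/def2-SVP and stay the same at both levels. For this step the calculation gives a reaction energy of -37.3 kcal/mol at B3LYP/def2-SVP and of -45.0 kcal/mol at B3LYP-D3(BJ)/def2-SVP; that is a shift of -7.7 kcal/mol. Over 95 counted steps of this class, the shift has its median at -4.5 kcal/mol; -6.9 kcal/mol to -2.8 kcal/mol holds eight of ten; this step is among those counted and lies under that span. With a further step of this class in hand, the reaction energy at B3LYP-D3(BJ)/def2-SVP is estimated as the one at B3LYP/def2-SVP less 4.5 kcal/mol, with a margin of 2.4 kcal/mol, that span's farthest reach from its median; such a margin covers the move from one level to the other and says nothing of the error left at the second. On this step: -37.3 kcal/mol less 4.5 kcal/mol gives -41.8 kcal/mol, where B3LYP-D3(BJ)/def2-SVP gives -45.0 kcal/mol, 3.2 kcal/mol away, outside the margin.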